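`C[C:6](Cl)=[C:4]=O.C1C[CH:5]=[CH:7]1`

Two bonds have to be made here: C6-C5 forms and C4-C7 forms. Nothing is broken outright. C6 and C4 are the two carbons of the carbon-carbon double bond in `C[C:6](Cl)=[C:4]=O`; C6 carries a methyl group and a chlorine, and C4 carries the oxygen. C5 and C7 are the two alkene carbons of the four-membered ring `C1C[CH:5]=[CH:7]1`. In the drawn structures C6-C4 drops to a single bond, and C7-C5 drops to a single bond as well. The result is `C[C@:6]1(Cl)[C:4](=O)[C@@H:7]2CC[C@H:5]12`, in which a new four-membered ring made of C6, C4, C7 and C5 shares the C7-C5 edge with the ring that was already there. The carbonyl group stays on C4, and C6 becomes a carbon with four different neighbours.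

The saddle point and the minima on both sides of it were optimised at B3LYP-D3(BJ)/def2-SVP in the gas phase. The other levels are single points on those same structures. A word on bookkeeping is needed now: unless something else is named, an energy here is an electronic energy at B3LYP-D3(BJ)/def2-SVP in the gas phase, and a barrier is counted from the separated molecules.

For somebody who plans a synthesis and reads a barrier out of a paper, the practical questions are these. What does the choice of level do to the barrier of this one step? How many kilocalories lie between one level's answer and the next? And does the energy of reaction depend on the level too?

The shifts come ahead of the barriers. With the small basis set kept, set against B3LYP-D3(BJ)/def2-SVP, ωB97X-D/def2-SVP//B3LYP-D3(BJ)/def2-SVP raises the barrier, counted from the separated molecules, by 3.0 kcal/mol, both in electronic energy in the gas phase. With the triple-zeta basis set, set against B3LYP-D3(BJ)/def2-SVP, ωB97X-D/def2-TZVP//B3LYP-D3(BJ)/def2-SVP raises the barrier, counted from the separated molecules, by 6.7 kcal/mol, both in electronic energy in the gas phase.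

Now the barriers themselves, in the same order: the barrier in electronic energy above the separated molecules in the gas phase, always with the saddle point and the minima on both sides as optimised at B3LYP-D3(BJ)/def2-SVP, comes to 7.1 kcal/mol at B3LYP-D3(BJ)/def2-SVP, 10.1 kcal/mol at ωB97X-D/def2-SVP and 13.8 kcal/mol at ωB97X-D/def2-TZVP.

That leaves the energy of reaction. The geometry's own level yields a reaction energy of -39.1 kcal/mol in electronic energy between the separate, relaxed molecules of the two sides at B3LYP-D3(BJ)/def2-SVP in the gas phase. The next level has a reaction energy of -44.9 kcal/mol in electronic energy between the separate, relaxed molecules of the two sides at ωB97X-D/def2-SVP//B3LYP-D3(BJ)/def2-SVP in the gas phase. The remaining level comes to a reaction energy of -38.5 kcal/mol in electronic energy between the separate, relaxed molecules of the two sides at ωB97X-D/def2-TZVP//B3LYP-D3(BJ)/def2-SVP in the gas phase.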